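`Clc1cccc([N:2]=[N+:9]=[N-:4])c1.N#C[C:6](C#N)=[CH2:8]>>N#C[C:6]1(C#N)[N:2](c2cccc(Cl)c2)[N:9]=[N:4][CH2:8]1`

`CC[N:2]=[N+:9]=[N-:4].N#C[C:6](C#N)=[CH2:8]>>CC[N:2]1[N:9]=[N:4][CH2:8][C:6]1(C#N)C#N`

The pair shown is made of two reactions of a single class: each time, from left to right as drawn, a 1,3-dipolar cycloaddition of an azide to an alkene.

The single change between the two reactions is the group on N2: a 3-chlorophenyl ring in the 3-chlorophenyl member, an ethyl group in the ethyl member. The left-hand side of each reaction holds two separate molecules. One is an azide, an open chain of the three nitrogen atoms N2, N9 and N4, with a formal positive charge on N9 and a formal negative charge on N4. The other, the same molecule in both members, is an alkene: C6 carries two cyano groups and is doubly bonded to C8, a methylene end. The right-hand side of each reaction holds one neutral molecule, built on a five-membered ring of N2, N9, N4, C8 and C6. This ring contains two new bonds: N2-C6 forms and N4-C8 forms. N2-N9 drops to a single bond, and C6-C8 drops to a single bond. No connection between two atoms of the left-hand side is lost. The varied group sits directly on N2, an atom whose bonds change, on both sides of each reaction. On the left-hand side, N2 is the end of the azide chain that carries the group. On the right-hand side, N2 is a ring atom that carries the group and is bonded to C6, the carbon with the two cyano groups. The chlorine of the 3-chlorophenyl member stands further off, at the meta position of the aryl ring.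

Structures are not part of the comparison: reactants and products are those optimised at B3LYP-D3(BJ)/def2-SVP for both levels; a difference of 1.0 kcal/mol or less is too close to call; above that, the lower reaction energy is the more negative or less positive one; a reaction energy is, for both members, the difference between the separate, relaxed molecules of the two sides, left-hand side subtracted from right-hand side; the four reaction energies are electronic energies, computed for the gas phase.

At M06-2X/def2-TZVP the reaction energy of the 3-chlorophenyl member is -16.3 kcal/mol and that of the ethyl member -20.6 kcal/mol: a difference of 4.3 kcal/mol, and the ethyl member lies lower.

Taken at ωB97M-V/def2-TZVP, the reaction energy is -20.0 kcal/mol in the 3-chlorophenyl member's case and -24.1 kcal/mol in the ethyl member's: the ethyl member is lower in reaction energy by 4.1 kcal/mol.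

The difference, the ethyl member's reaction energy less the 3-chlorophenyl member's, is itself a reaction energy: that of a formal exchange, the ethyl member's reaction run forwards and the 3-chlorophenyl member's run backwards.

Between M06-2X/def2-TZVP and ωB97M-V/def2-TZVP the shifts in reaction energy are -3.7 kcal/mol for the 3-chlorophenyl member, -3.5 kcal/mol for the ethyl member; with its sign, the difference is -4.3 kcal/mol before and -4.1 kcal/mol after the change, 0.2 kcal/mol apart.

For this class the count runs over 837 pairs, which draw on 758 reactions: this change of level shifts a reaction energy by 3.3 kcal/mol and the difference within a pair by 0.2 kcal/mol, median sizes; in eight pairs out of ten the difference changes by at most 0.4 kcal/mol; a lower member is named at M06-2X/def2-TZVP in 538 pairs; at ωB97M-V/def2-TZVP that member stays lower in 514, gives way in none, and the call is too close in 24; this pair is one of the pairs counted for the class.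

On a further pair from this class, no correction is applied: the difference at M06-2X/def2-TZVP is taken over at ωB97M-V/def2-TZVP, and eight times out of ten that misses by 0.4 kcal/mol or less; in 514 of the 538 ranked pairs the lower member stays the same; a difference changes by 0.2 kcal/mol in the median, a reaction energy on its own shifts by 3.3 kcal/mol: at least twice as much; the 0.4 kcal/mol reflects how the differences scatter, not how accurate either level is.

For this pair the rule is off by 0.2 kcal/mol, a miss within the 0.4 kcal/mol that covers eight pairs in ten; the ranking is the same both times: the ethyl member lies lower at M06-2X/def2-TZVP and at ωB97M-V/def2-TZVP.

How often such an estimate holds was counted on some computed cases of the class; for further cases it may hold less often.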